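Student: When the geometries stay as they are, how far does the barrier of one step differ from level to level?

Tutor: Let us begin with the drawing, `CC[N+:5](=[CH2:4])[C-:6](C#N)[C:1](C#N)=[O:3]>>CC[N:5]1[CH2:4][O:3][C:1](C#N)=[C:6]1C#N`. C6 carries a cyano group and the formal negative charge. It is bonded to N5, which carries the formal positive charge, an ethyl group and the methylene end C4. The other neighbour of C6 is C1, which bears a second cyano group and the carbonyl oxygen O3. Reading from left to right, C4-O3 forms, so a ring closes. In the same step C1-O3 drops to a single bond, N5-C4 drops to a single bond, and C6-C1 rises to a double bond. The product has a five-membered ring of N5, C4, O3, C1 and C6.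

As drawn, from left to right, this step is a ring closure of an acyl azomethine ylide to a 4-oxazoline.

The saddle point and the minima on both sides were optimised at B3LYP-D3(BJ)/def2-SVP, and every other level is a single point on those geometries. Here the level is B3LYP-D3(BJ)/def2-SVP in the gas phase, energies are told in electronic energy and a barrier is measured from the reactant at its lowest located minimum, save where something else is named. What does each step away from that level do to the barrier, and what height does the barrier have at each level?

We keep the basis set and change the level's name first: in electronic energy in the gas phase, the change from B3LYP-D3(BJ)/def2-SVP to B3LYP/def2-SVP//B3LYP-D3(BJ)/def2-SVP moves the barrier, counted from the reactant at its lowest located minimum, by 0.3 kcal/mol: the two values count as about the same. Now only the basis set is different: in electronic energy in the gas phase, the change from B3LYP-D3(BJ)/def2-SVP to B3LYP-D3(BJ)/def2-TZVP//B3LYP-D3(BJ)/def2-SVP moves the barrier, counted from the reactant at its lowest located minimum, by 0.3 kcal/mol: the two values count as about the same. Next, functional and basis set are both different: in electronic energy in the gas phase, the change from B3LYP-D3(BJ)/def2-SVP to M06-2X/6-31G(d)//B3LYP-D3(BJ)/def2-SVP moves the barrier, counted from the reactant at its lowest located minimum, by 0.3 kcal/mol: the two values count as about the same. Back on the basis set of the geometry, with another functional, in electronic energy in the gas phase, the change from B3LYP-D3(BJ)/def2-SVP to PBE0-D3(BJ)/def2-SVP//B3LYP-D3(BJ)/def2-SVP lowers the barrier, counted from the reactant at its lowest located minimum, by 1.3 kcal/mol. Finally, functional and basis set are both different again: in electronic energy in the gas phase, the change from B3LYP-D3(BJ)/def2-SVP to ωB97X-D/def2-TZVP//B3LYP-D3(BJ)/def2-SVP moves the barrier, counted from the reactant at its lowest located minimum, by 1.0 kcal/mol: the two values count as about the same.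

And how high is the barrier itself? On the geometries optimised at B3LYP-D3(BJ)/def2-SVP, the saddle point's and those of the minima on both sides, the barrier in electronic energy above the reactant at its lowest located minimum in the gas phase comes to 11.0 kcal/mol at B3LYP-D3(BJ)/def2-SVP, 11.3 kcal/mol at B3LYP/def2-SVP, 10.7 kcal/mol at B3LYP-D3(BJ)/def2-TZVP, 11.3 kcal/mol at M06-2X/6-31G(d), 9.7 kcal/mol at PBE0-D3(BJ)/def2-SVP and 10.0 kcal/mol at ωB97X-D/def2-TZVP.

What about the reaction energies, taken in the same order of levels? The step has a -2.1 kcal/mol reaction energy between the reactant and the product, each at its lowest located minimum, in electronic energy at B3LYP-D3(BJ)/def2-SVP in the gas phase, next to a -3.5 kcal/mol reaction energy between the reactant and the product, each at its lowest located minimum, in electronic energy at B3LYP/def2-SVP//B3LYP-D3(BJ)/def2-SVP in the gas phase. Then come a -1.4 kcal/mol reaction energy between the reactant and the product, each at its lowest located minimum, in electronic energy at B3LYP-D3(BJ)/def2-TZVP//B3LYP-D3(BJ)/def2-SVP in the gas phase and a -6.2 kcal/mol reaction energy between the reactant and the product, each at its lowest located minimum, in electronic energy at M06-2X/6-31G(d)//B3LYP-D3(BJ)/def2-SVP in the gas phase. The remaining two are a -6.2 kcal/mol reaction energy between the reactant and the product, each at its lowest located minimum, in electronic energy at PBE0-D3(BJ)/def2-SVP//B3LYP-D3(BJ)/def2-SVP in the gas phase and a -5.7 kcal/mol reaction energy between the reactant and the product, each at its lowest located minimum, in electronic energy at ωB97X-D/def2-TZVP//B3LYP-D3(BJ)/def2-SVP in the gas phase.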